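How high is the barrier when this bicyclic ring opens, and how far does that figure depend on the way it is computed?

Let us start from the drawing, `CC1=N[C@H](C)[N@@+:7]2(C)[CH-:5][C@@H:3]12>>CC1=NC(C)[N:7](C)[CH:5]=[CH:3]1`: N7 carries a methyl group and a formal positive charge, C5 carries one hydrogen and a formal negative charge, and C3 carries one hydrogen and is joined to the imine carbon, which bears a methyl group of its own. A class here gathers steps in which the same bonds change; in this step a carbon-nitrogen bond breaks and a carbon-carbon single bond becomes a double bond; its fellow members are steps that start from one molecule, from a public data set, recomputed here. Of a structure only the changing bonds, and which of them have an atom in common, decide on membership; 10 non-hydrogen atoms is the largest member's size.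

The reactant is a bicycle whose two rings share the N7-C3 bond. One is the three-membered ring of N7, C5 and C3. The other is a five-membered ring that runs from N7 through a carbon bearing a methyl group and one hydrogen, then through the imine nitrogen and the imine carbon, and back to C3. The two formal charges stand on neighbouring atoms, N7 and C5, and cancel over the molecule as a whole. In the step, N7-C3 breaks and C5-C3 rises to a double bond. The product has one six-membered ring, with the new double bond between C5 and C3, each of which bears one hydrogen. N7 is now an uncharged nitrogen with three bonds, and C5 is uncharged too.

Electronic energies in the gas phase, barriers from the minimum at the reactant end of the path; both levels on geometries from B3LYP-D3(BJ)/def2-SVP. Between B3LYP/def2-SVP and B3LYP-D3(BJ)/def2-SVP this step's barrier moves by +0.2 kcal/mol: from 15.7 kcal/mol to 15.9 kcal/mol. In its class, 87 steps computed alike, the same change comes to +0.2 kcal/mol in the median and to between -0.1 kcal/mol and +0.5 kcal/mol in eight of ten: this step lies inside that span. A small median move, +0.2 kcal/mol: the allowance is what to mind; the barrier at B3LYP-D3(BJ)/def2-SVP of a next step computed alike is estimated by its barrier at B3LYP/def2-SVP with the class's median added, give or take 0.3 kcal/mol: the sum lay that near in eight of ten or more of the steps counted. This step's own barriers, 15.7 kcal/mol at B3LYP/def2-SVP and 15.9 kcal/mol at B3LYP-D3(BJ)/def2-SVP, differ by 0.2 kcal/mol; the class's median added gives a sum of 15.9 kcal/mol, 0.0 kcal/mol away: within the allowance. This step is one of the 87 steps counted.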